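Which bonds have to be made and broken in `c1ccc(C/[CH:6]=[S+:7]/[O-:5])cc1.FC(F)(F)[C:2]#[C:8]C(F)(F)F>>FC(F)(F)[C:2]1=[C:8](C(F)(F)F)[O:5][S:7][C@H:6]1Cc1ccccc1`? Two bonds form, C6-C2 and O5-C8. No bond breaks outright. C6-S7 drops to a single bond, and C2-C8 drops to a double bond. O5-S7 is drawn single on both sides.

What do the two partners bring to these changes? One partner is a chain of three atoms, C6, S7 and O5. C6 carries one hydrogen and a benzyl group and is joined to S7 by a double bond. S7 bears a formal positive charge and O5 a formal negative charge. The other partner is an alkyne: C2 and C8 are joined by a triple bond, and each carries one trifluoromethyl group.

Which atom meets which? C6 and O5 are the two ends of the chain, and each end takes one alkyne carbon: C6 bonds to C2, and O5 bonds to C8. The two alkyne carbons are equivalent as drawn, so either pairing leads to the same connectivity.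

What does the product look like? It is a ring of five atoms, running C2, C8, O5, S7, C6 and back to C2. The double bond of the ring lies between the two carbons that carry the trifluoromethyl groups. C6 keeps its hydrogen and its benzyl group and is now a stereocentre. S7 and O5 bear no formal charge as drawn.

What joins the two ends of the step? At the saddle point the reacting atoms form a ring of five atoms, and C6-C2 and O5-C8 form in the same step. How high is the pass to that saddle point, and how far does its height differ from one setting to the next?

Each number in a solvent rests on single points at the gas-phase geometries, in electronic energy at B3LYP-D3(BJ)/def2-SVP, and is set against the gas phase; the barrier is counted from the complex of the two partners; up to 0.5 kcal/mol counts as about the same. The calculation gives this step a barrier of 11.0 kcal/mol in the gas phase.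

The conductor-like model raises the barrier by 0.4 kcal/mol in acetonitrile and raises it by 0.2 kcal/mol in toluene: both count as about the same as in the gas phase. SMD raises the barrier by 0.2 kcal/mol in acetonitrile and raises it by 0.2 kcal/mol in toluene: both count as about the same as in the gas phase. For each solvent the two continuum models, the conductor-like one and SMD, give barriers within 0.5 kcal/mol of each other.

Charges are IAO charges. The labelled atoms are C6, S7 and O5 of the chain and C2 and C8 of the alkyne; at them C6-C2 and O5-C8 form, C6-S7 drops to a single bond, C2-C8 drops to a double bond, and O5-S7 also changes, though it is drawn single on both sides. At the transition state the labelled atoms bear 0.30 e less charge, signs aside, than at the reactant end of the path. Of every 100 steps computed alike whose labelled atoms bear over 0.10 e less charge, signs aside, at the transition state, acetonitrile in the conductor-like model lowers the barrier in 31, leaves it about the same in 35 and raises it in 34: this step is one of the 35 with about the same barrier; in SMD acetonitrile leaves this step's barrier about the same.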